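`O[C@@H](CNC(C)C)COc1ccccc1[C:1](=[CH2:6])n1cncn1.[N:3]([CH2:9])(C)C`

How high is the barrier of the step below, and how long is C6-C9 at its transition state? The forecaster saw the structures and the bonds that change; it saw no number of the calculation. The reaction as drawn is `O[C@@H](CNC(C)C)COc1ccccc1[C:1](=[CH2:6])n1cncn1.[N:3]([CH2:9])(C)C>>n1([C:1]([CH2:6][CH2:9][N:3](C)C)c2ccccc2OC[C@@H](O)CNC(C)C)cncn1`. The change drawn is an addition of a carbon radical at the methylene carbon of a vinyl arene. The substrate carries a side chain on the aryl ring, joined through oxygen ortho to C1, and this chain bears a hydroxyl group and an isopropylamino group. C1 bears the aryl ring and a triazole ring, which is joined to C1 through nitrogen. As drawn, the new bond C6-C9 forms and C6-C1 drops to a single bond. The product shows the radical centre on C1.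

The forecaster reasoned that the radical would be strongly nucleophilic because the nitrogen lone pair would raise its singly occupied orbital. It expected the triazolyl group to make the alkene a better partner, and it reasoned that polar charge transfer should lower the barrier. The amino group should stabilise the radical and so make the addition less exothermic. The ortho alkoxy group should twist the aryl ring out of the alkene plane, so the aryl group should give less help at the saddle point. The forecaster expected a clearly exothermic step, and it reasoned that the transition state should be early with a long forming bond. It thought that weak contacts with the flexible side chain would hold the partners together, and it reasoned that losing some of this binding would raise the barrier. The forecaster judged that this penalty would come on top of an intrinsic barrier.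

Both geometries and energies were computed with OrbMol v2, which is a neural network potential. Numbers mean gas-phase electronic energy, measured from the two partners' complex. The step comes with a -23.8 kcal/mol reaction energy between the minima at either end. The climb comes out as a barrier of 3.5 kcal/mol. The blind forecast of 8.5 kcal/mol for the barrier lies 5.0 kcal/mol over the calculated value. The start is one located arrangement of the partners, in one conformer, which need not be the lowest.

Now the geometry. Of the bonds present in the reactants, the calculation shows C6-C1 of length 1.33 Å at the reactant end and N3-C9 measuring 1.38 Å in the path's first minimum. The optimised structure on the other side has C6-C9 at 1.55 Å in the path's last minimum, C6-C1 measuring 1.49 Å at the path's product end and N3-C9 measuring 1.45 Å at the product end. The saddle point shows C6-C1 of length 1.36 Å at the saddle point and N3-C9 measuring 1.37 Å in the transition structure. The forming bond completes the picture, with a C6-C9 separation of 2.31 Å at the saddle point. The forecast of 2.30 Å for C6-C9 is 0.01 Å shorter than the calculated value. The potential approximates ωB97M-V in def2-TZVPD.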